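Which bonds have to be made and broken in `Fc1cccc([C:3]2=[CH:10][CH2:4][CH:11]=[CH:5][CH2:8]2)c1>>Fc1cccc(-[c:3]2[cH:10][cH:4][cH:11][cH:5][cH:8]2)c1.[H][H]`? H4-H8 has to form, and C4-H4 and C8-H8 have to break.

The step drawn here, read from left to right, is a loss of dihydrogen from a cyclohexa-1,4-diene to an arene.

What is each molecule? The reactant `Fc1cccc(C2=CCC=CC2)c1` is a six-membered carbon ring linked to a benzene ring, and that benzene ring holds fluorine meta to the link. The products are the biaryl `Fc1cccc(-c2ccccc2)c1` and dihydrogen `[H][H]`.

Where do the two hydrogens that leave sit? H4 stands on C4 and H8 stands on C8, and these two carbons lie opposite each other in the ring. Each of them carries a second hydrogen as well. C4 has C10 and C11 as its ring neighbours. C8 has C5 and C3 as its ring neighbours, and C3 bears the fluorinated benzene ring.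

What becomes of the ring bonds? C4-C10, C4-C11, C3-C8 and C8-C5 are drawn single in the reactant and gain double-bond character in the arene. C10-C3 and C5-C11 are drawn double in the reactant and stand as arene ring bonds in the product.

Barriers are heights above the reactant at its lowest located minimum; no structure was relaxed in a solvent model: each such model acts on the gas-phase geometries as they are; all barriers rest on electronic energies from B3LYP-D3(BJ)/def2-SVP. For this step a barrier of 46.0 kcal/mol in a conductor-like polarizable continuum model of acetonitrile stands beside one of 46.3 kcal/mol in the SMD (solvation model based on density) continuum model of acetonitrile; that makes a shift of +0.3 kcal/mol. Taking the 117 counted steps of the class together, the barrier shifts by a median of +0.3 kcal/mol, in eight of ten steps by +0.2 kcal/mol to +0.3 kcal/mol; this step, itself counted, lies at the upper edge of that span. When a further step of the class is taken up, the barrier in the SMD model of acetonitrile is estimated as the one in the conductor-like model of acetonitrile plus 0.3 kcal/mol, plus or minus 0.1 kcal/mol, the farthest that the span runs from its median; that margin is on the change of model alone. For the step at hand, 46.0 kcal/mol plus 0.3 kcal/mol gives 46.3 kcal/mol, the very value computed in the SMD model of acetonitrile, to the tenth; had nothing been added, 0.3 kcal/mol would lie between the two.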